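In `[N-:2]=[N+:1]=[O:3].CC[C:6](C(=O)OC)=[CH2:8]>>CC[C@@:6]1(C(=O)OC)[N:2]=[N:1][O:3][CH2:8]1` you have two bonds to make, O3-C8 and N2-C6, and two drawn double bonds to take down to single bonds, O3-N1 and C8-C6. As drawn, from left to right, this step is a 1,3-dipolar cycloaddition of nitrous oxide to an alkene. What are the two molecules? One partner, `[N-:2]=[N+:1]=[O:3]`, is a chain of three atoms, with N2 at one end, N1 in the middle and O3 at the other end. As drawn, N2 carries the formal negative charge, N1 carries the formal positive charge, and N1 has a double bond to each neighbour. The other partner, `[CH2:8]=[C:6](CC)C(=O)OC`, is the alkene. Which atoms carry its double bond? C6 and C8. And what sits on them? C8 is a bare methylene end, with two hydrogens. C6 has no hydrogen and carries two groups, an ethyl group and a methyl ester group. Neither group has a bond that changes in this step. Which end of the chain meets which carbon? The oxygen end meets the methylene end: O3-C8 forms. The nitrogen end meets the carbon with the two groups: N2-C6 forms. In the same step, C8-C6 drops to a single bond and O3-N1 drops to a single bond. N2-N1 is drawn as a double bond on both sides of the arrow. What is new in the product, `CC[C@:6]1(C(=O)OC)[CH2:8][O:3][N:1]=[N:2]1`? It has a five-membered ring of C6, N2, N1, O3 and C8, and it carries no formal charges. C6 now bears four different partners and is drawn with one defined configuration. Barriers from the separated molecules, in electronic energy, in the gas phase, on geometries optimised at B3LYP-D3(BJ)/def2-SVP. The barrier of this step: 23.4 kcal/mol at B3LYP-D3(BJ)/def2-SVP; 28.3 kcal/mol at ωB97M-V/def2-TZVP; the move, +4.9 kcal/mol. In its class, 75 steps computed alike, the same change comes to +4.9 kcal/mol in the median and to between +3.8 kcal/mol and +5.8 kcal/mol in eight of ten: this step lies inside that span. The barrier at B3LYP-D3(BJ)/def2-SVP with the class's median added came within 1.1 kcal/mol of the barrier at ωB97M-V/def2-TZVP in eight of ten or more of these steps: allow for as much on a next step of the class. Held against this step: the sum, 28.3 kcal/mol, lies 0.0 kcal/mol from the barrier at ωB97M-V/def2-TZVP, 28.3 kcal/mol: inside the allowance.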